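I start with the ring in which the bonds change: five atoms. Three of them come from `c1ccc([CH:7]=[N+:3]=[N-:9])cc1`, namely C7, N3 and N9. Two come from `C[C:1]#[C:4]CC#N`, namely C1 and C4. I read the groups off the drawing. C7 carries the phenyl ring and one hydrogen. C1 carries the methyl group. C4 carries the cyanomethyl group, and the cyano group stays outside the ring.

Now the fork. The chain has two ends, C7 and N9. The triple bond has two carbons, C1 and C4. Two pairings exist, and I write both down.

Path 1 is `c1ccc([CH:7]=[N+:3]=[N-:9])cc1.C[C:1]#[C:4]CC#N>>C[C:1]1=[C:4](CC#N)[N:9]=[N:3][C@@H:7]1c1ccccc1`. Here C7-C1 forms and N9-C4 forms. The product is `CC1=C(CC#N)N=N[C@@H]1c1ccccc1`, and the phenyl-bearing carbon stands next to the methyl-bearing carbon.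

Path 2 is `c1ccc([CH:7]=[N+:3]=[N-:9])cc1.C[C:1]#[C:4]CC#N>>C[C:1]1=[C:4](CC#N)[C@@H:7](c2ccccc2)[N:3]=[N:9]1`. Here C7-C4 forms and N9-C1 forms. The product is `CC1=C(CC#N)[C@@H](c2ccccc2)N=N1`, and the phenyl-bearing carbon stands next to the carbon with the cyanomethyl group.

Each path makes two bonds. On each, C7-N3 drops to a single bond, and C1-C4 goes from a triple to a double bond. Each product is a ring of five atoms as drawn. The atoms are the same on both paths. Only the partners differ.

So I have three open questions. What lengths do the new bonds have at each transition state? What barrier does each path have? What tells the two transition states apart?

I take path 1 to its saddle point. The optimised structure shows lengths of 2.29 Å for C7-C1 and 2.26 Å for N9-C4 at the transition state of path 1.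

Now path 2. Its optimised structure shows lengths of 2.26 Å for C7-C4 and 2.27 Å for N9-C1 at the transition state of path 2.

I fix my terms here: by bond order is meant the Wiberg bond order in the IAO basis, by charge the IAO charge, at B3LYP-D3(BJ)/def2-SVP. Where do the two saddle points stand on their paths? The transition state is early in both paths.

Next come the energies, and I settle the convention now. Unless something else is named, barriers are counted from the separated molecules and given in electronic energy, in the gas phase, at ωB97M-V/def2-TZVP//B3LYP-D3(BJ)/def2-SVP. I put the two paths on that common footing. In the calculation, from path 2 to path 1 the barrier in electronic energy above the separated molecules at ωB97M-V/def2-TZVP//B3LYP-D3(BJ)/def2-SVP in the gas phase goes up by 1.6 kcal/mol, from 14.3 kcal/mol to 15.9 kcal/mol.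

That gives me the verdict on the fork. Path 2 is favoured over path 1, of the paths computed.

The third question is still open. I set the two transition states side by side, atom by atom. I begin with the two ends of the chain, C7 and N9. In the calculation, the two paths are about the same in the charge on C7 and the charge on N9, all at the transition state.

That leaves the two carbons of the triple bond, and I read them path by path. Path 1 has C1 with a charge of -0.05 e at the transition state of path 1 and C4 with a charge of -0.09 e. Path 2 has C1 with a charge of -0.04 e at the transition state of path 2 and C4 with a charge of -0.10 e.

Then I go to the far end of each path. What separates the two drawn products in energy? For these two rings, the reaction energy in electronic energy between the separate, relaxed molecules of the two sides at ωB97M-V/def2-TZVP//B3LYP-D3(BJ)/def2-SVP in the gas phase on path 2, -55.1 kcal/mol, and that on path 1, -54.5 kcal/mol, are about the same.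

One more pair of barriers stands beside the first pair, and I set it down as it comes: the barrier in electronic energy above the separated molecules at B3LYP-D3(BJ)/def2-SVP in the gas phase on path 2, 10.6 kcal/mol, is lower than that on path 1, 12.6 kcal/mol.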